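The bonds that have to be made and broken in `C[C:1]#[N+:8][N-:10][C:2](C1CCC1)=[C:7](C)[CH3:9]>>C/[CH:1]=[N:8]/[N:10]=[C:2](/C1CCC1)[C:7](C)=[CH2:9]` are H9-C1, which forms, and H9-C9, which breaks. H9 starts on C9, a methyl carbon attached to C7, and ends on C1, at the other end of the chain that runs through C7, C2, N10 and N8. The drawn structures also rearrange the bonds along that chain. C9-C7 rises to a double bond. C7-C2 drops to a single bond. C2-N10 rises to a double bond. N8-C1 is triple on the left and double on the right. The positive charge on N8 and the negative charge on N10 are gone on the right. C2 carries its cyclobutane ring on both sides, and C1 carries its methyl group on both sides. The step drawn here, read from left to right, is a [1,6] shift of hydrogen from a methyl group, cis to the dipole on the far carbon of the vinyl group, to the nitrile carbon of an N-vinyl nitrile imine, giving an azine. This shift is one of two rival steps of this nitrile imine, and this calculation does not show it to beat the other, ring closure to a 4H-pyrazole.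

The saddle point and the minima on both sides were optimised at B3LYP-D3(BJ)/def2-SVP, and every other level here is a single point on those geometries. How high is the barrier to moving H9 from C9 to C1, and how far does that number differ from level to level? What energy separates the two ends of the step?

Unless something else is named, an energy here is an electronic energy at B3LYP-D3(BJ)/def2-SVP in the gas phase and a barrier is counted from the reactant at its lowest located minimum. The calculation gives the hydrogen transfer a barrier that comes to 19.8 kcal/mol in electronic energy above the reactant at its lowest located minimum at B3LYP-D3(BJ)/def2-SVP in the gas phase. A single point with a second basis set brings a barrier that comes to 19.1 kcal/mol in electronic energy above the reactant at its lowest located minimum at B3LYP-D3(BJ)/6-31G(d)//B3LYP-D3(BJ)/def2-SVP in the gas phase. The next functional enters with a barrier that comes to 21.1 kcal/mol in electronic energy above the reactant at its lowest located minimum at ωB97X-D/def2-SVP//B3LYP-D3(BJ)/def2-SVP in the gas phase. Its second basis set brings a barrier that comes to 22.1 kcal/mol in electronic energy above the reactant at its lowest located minimum at ωB97X-D/def2-TZVP//B3LYP-D3(BJ)/def2-SVP in the gas phase. A third functional, taken with one basis set, yields a barrier that comes to 22.9 kcal/mol in electronic energy above the reactant at its lowest located minimum at M06-2X/6-311+G(d,p)//B3LYP-D3(BJ)/def2-SVP in the gas phase.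

Now the two ends of the step, in the same sequence of levels. The azine stands at a reaction energy that comes to -23.2 kcal/mol in electronic energy between the reactant and the product, each at its lowest located minimum at B3LYP-D3(BJ)/def2-SVP in the gas phase. The second basis set brings a reaction energy that comes to -25.3 kcal/mol in electronic energy between the reactant and the product, each at its lowest located minimum at B3LYP-D3(BJ)/6-31G(d)//B3LYP-D3(BJ)/def2-SVP in the gas phase. The next functional enters with a reaction energy that comes to -25.3 kcal/mol in electronic energy between the reactant and the product, each at its lowest located minimum at ωB97X-D/def2-SVP//B3LYP-D3(BJ)/def2-SVP in the gas phase. Its second basis set brings a reaction energy that comes to -26.5 kcal/mol in electronic energy between the reactant and the product, each at its lowest located minimum at ωB97X-D/def2-TZVP//B3LYP-D3(BJ)/def2-SVP in the gas phase. The third functional yields a reaction energy that comes to -27.5 kcal/mol in electronic energy between the reactant and the product, each at its lowest located minimum at M06-2X/6-311+G(d,p)//B3LYP-D3(BJ)/def2-SVP in the gas phase.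

How far does each single-point barrier stand from the value at the level of the geometry? Set against B3LYP-D3(BJ)/def2-SVP, B3LYP-D3(BJ)/6-31G(d)//B3LYP-D3(BJ)/def2-SVP moves the barrier, counted from the reactant at its lowest located minimum, by 0.7 kcal/mol: the two values count as about the same; both barriers are in electronic energy in the gas phase. For the next functional, set against B3LYP-D3(BJ)/def2-SVP, ωB97X-D/def2-SVP//B3LYP-D3(BJ)/def2-SVP raises the barrier, counted from the reactant at its lowest located minimum, by 1.3 kcal/mol; both barriers are in electronic energy in the gas phase. With its second basis set, set against B3LYP-D3(BJ)/def2-SVP, ωB97X-D/def2-TZVP//B3LYP-D3(BJ)/def2-SVP raises the barrier, counted from the reactant at its lowest located minimum, by 2.3 kcal/mol; both barriers are in electronic energy in the gas phase. For the third functional, set against B3LYP-D3(BJ)/def2-SVP, M06-2X/6-311+G(d,p)//B3LYP-D3(BJ)/def2-SVP raises the barrier, counted from the reactant at its lowest located minimum, by 3.1 kcal/mol; both barriers are in electronic energy in the gas phase.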